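`O=c1o[cH:8][cH:5][cH:7][c:3]1C(F)(F)F.c1coc([C:2]#[CH:9])n1>>O=C1O[C@@H:8]2[CH:5]=[CH:7][C@@:3]1(C(F)(F)F)[C:2](c1ncco1)=[CH:9]2`

`O=c1o[cH:8][cH:5][cH:7][c:3]1C(F)(F)F.CC(C)(C)[C:2]#[CH:9]>>CC(C)(C)[C:2]1=[CH:9][C@H:8]2OC(=O)[C@:3]1(C(F)(F)F)[CH:7]=[CH:5]2`

The pair shown is made of two reactions of a single class: from left to right as drawn, a Diels-Alder reaction of a 2-pyrone with an alkyne each time.

One group separates the two reactions: on C2 the oxazol-2-yl member carries an oxazol-2-yl group, attached through the ring carbon between oxygen and nitrogen, and the tert-butyl member carries a tert-butyl group, attached through its quaternary carbon. Two molecules stand on the left-hand side of each reaction. One is common to both members: a six-membered pyrone ring made up of a carbonyl carbon, a ring oxygen and the carbons C8, C5, C7 and C3, with a trifluoromethyl group on C3. The other is a terminal alkyne, with C2 triply bonded to C9 and a hydrogen on C9. One bicyclic molecule stands on the right-hand side. Its six-membered carbocycle runs through C3, C7, C5, C8, C9 and C2, and the carbonyl carbon and the ring oxygen form a bridge between C3 and C8. The right-hand side has two bonds that the left-hand side lacks, C3-C2 and C8-C9, and no bond is gone as drawn. C3-C7 and C5-C8 each drop to a single bond, C7-C5 rises to a double bond, and C2-C9 is drawn double where the left-hand side has it triple. The changed group sits on C2 on both sides, directly on an atom whose bonds change: at the substituted end of the alkyne on the left-hand side, and on the carbon joined to C3 and doubly bonded to C9 on the right-hand side.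

The four numbers rest on the structures optimised at B3LYP-D3(BJ)/def2-SVP; lower means further towards the negative; at 1.0 kcal/mol or less apart, two reaction energies are too close to call; gas phase and electronic energy are common to the four reaction energies; either member's reaction energy is a difference between the separate, relaxed molecules of the two sides: right-hand side less left-hand side.

For the reaction energy at B3LYP/def2-SVP the calculation returns -27.6 kcal/mol for the oxazol-2-yl member and -19.0 kcal/mol for the tert-butyl member; the oxazol-2-yl member's reaction energy is the lower of the two, by 8.6 kcal/mol.

At B3LYP-D3(BJ)/def2-SVP the reaction energy of the oxazol-2-yl member is -37.4 kcal/mol and that of the tert-butyl member -31.2 kcal/mol, so that the oxazol-2-yl member lies 6.2 kcal/mol lower.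

The tert-butyl member's reaction energy less the oxazol-2-yl member's equals the energy of an exchange on paper, in which the tert-butyl member's reaction runs forwards and the oxazol-2-yl member's backwards.

From B3LYP/def2-SVP to B3LYP-D3(BJ)/def2-SVP, -9.8 kcal/mol is the shift of the oxazol-2-yl member's reaction energy and -12.2 kcal/mol that of the tert-butyl member's; that takes the difference from +8.6 kcal/mol to +6.2 kcal/mol: a change of 2.4 kcal/mol.

The count for this class covers 533 pairs built from 315 reactions: signs aside, the median is 8.9 kcal/mol for a reaction energy's shift and 1.1 kcal/mol for a difference's change, and 2.3 kcal/mol bounds the change in eight pairs out of ten; 419 pairs can be ranked at B3LYP/def2-SVP, and at B3LYP-D3(BJ)/def2-SVP the ranking is unchanged in 364, reversed in 4 and lost, as too close, in 51; this pair was itself counted.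

Looking ahead to the next pair of this class, take the difference at B3LYP-D3(BJ)/def2-SVP to be its value at B3LYP/def2-SVP: within 2.3 kcal/mol of that value eight times out of ten; the lower member stays the lower in 364 of 419 pairs that can be ranked; for a single reaction energy the median shift is 8.9 kcal/mol, two times the difference's 1.1 kcal/mol or more; what is measured is the change of level, not the error of either level.

This pair's own difference changes by 2.4 kcal/mol between the two settings, outside the rule's 2.3 kcal/mol; at B3LYP/def2-SVP as at B3LYP-D3(BJ)/def2-SVP, the lower reaction energy belongs to the oxazol-2-yl member.

How often such an estimate holds was counted on some computed cases of the class; for further cases it may hold less often.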